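`C[CH:3]=[C:2]=O.FC(F)(F)[CH:6]=[O:9]>>C[C@H:3]1[C:2](=O)[O:9][C@H:6]1C(F)(F)F`

`C[CH:3]=[C:2]=O.CC(C)[CH:6]=[O:9]>>CC(C)[C@H:6]1[C@@H:3](C)[C:2](=O)[O:9]1`

As drawn, from left to right, either reaction is a [2+2] cycloaddition of a ketene with a carbonyl compound to a beta-lactone.

Both reactions start from the same ketene, methylketene, in which C3 carries a methyl group and a hydrogen and is double-bonded to C2, and C2 is in turn double-bonded to an oxygen. The partner in both is an aldehyde whose C6 carries a hydrogen and is double-bonded to O9. In both, two bonds form: C3-C6 joins the end carbon of the ketene to the aldehyde carbon, and C2-O9 joins the central carbon of the ketene to the aldehyde oxygen. No bond breaks outright. C3-C2 drops to a single bond, and C6-O9 drops to a single bond. The one group that is changed stands on C6, an atom that takes up a new bond: in the trifluoromethyl member the aldehyde is trifluoroacetaldehyde, with three fluorines on the carbon attached to C6; in the isopropyl member it is isobutyraldehyde, with two methyl groups and a hydrogen on that carbon. Each product is a beta-lactone with a four-membered ring. That ring runs C2, C3, C6, O9; C2 keeps its exocyclic oxygen as a carbonyl, C3 the methyl group, and C6 the changed group. Both products are drawn with defined stereocentres at C3 and C6.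

The two barriers have the same kind of zero: the separated molecules; the geometries come from B3LYP-D3(BJ)/def2-SVP for both kinds of energy, the harmonic frequencies from the same level; at 1.0 kcal/mol or less a gap counts as too close to call; all barriers here come from one level, B3LYP-D3(BJ)/def2-SVP, in the gas phase; 298.15 K and 1 atm, ideal gas, are the conditions of the free energies; from two separated molecules a barrier in free energy also counts the free motion that is lost when the two move as one at the saddle point, which the electronic energy leaves out. The trifluoromethyl member comes to a barrier of 15.4 kcal/mol in electronic energy, the isopropyl member to one of 19.9 kcal/mol: the trifluoromethyl member has the lower barrier, by 4.5 kcal/mol. In free energy the barrier is 29.7 kcal/mol for the trifluoromethyl member and 34.0 kcal/mol for the isopropyl member, a gap of 4.3 kcal/mol with the trifluoromethyl member as the lower. The barriers move by +14.3 kcal/mol for the trifluoromethyl member and by +14.1 kcal/mol for the isopropyl member between electronic energy and free energy; the gap, the isopropyl member's barrier less the trifluoromethyl member's, goes from +4.5 kcal/mol to +4.3 kcal/mol: a move of 0.2 kcal/mol. Taking the counted pairs of the class together, 461 pairs of 357 reactions, barriers move by 14.1 kcal/mol in the median, gaps by 0.3 kcal/mol, each taken without its sign; in eight of ten pairs the gap moves by 0.8 kcal/mol at most; among the 338 pairs with a called gap in electronic energy the order is the same in free energy for 325, the other way round for none and too close to call for 13; this pair is one of those counted. If a further pair of this class is in question, what the gap is in electronic energy serves as the estimate in free energy, and eight of ten stay within 0.8 kcal/mol of that; against a gap's 0.3 kcal/mol, a barrier's own median move is 14.1 kcal/mol: twice as much or more; the 0.8 kcal/mol comes from the spread of the gaps' moves and says nothing of the error of the harmonic treatment. Here the gap moves by 0.2 kcal/mol, which is within the allowance of 0.8 kcal/mol; the trifluoromethyl member has the lower barrier in electronic energy and in free energy alike: the order holds.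

How often such an estimate holds was counted on some computed cases of the class; for further cases it may hold less often.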